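What happens, bond by bond, in this step: `C[C:9]1=[C:3](C(F)(F)F)[C@H:10]2[O:7][C:6](=O)[C@:11]1(Cl)[CH:4]=[CH:1]2>>O=[C:6]=[O:7].C[c:9]1[c:11](Cl)[cH:4][cH:1][cH:10][c:3]1C(F)(F)F`?

Start at the two bridgehead carbons, where the bonds break. C11 carries a chlorine atom and is bonded to the carbonyl carbon C6; C10 carries one hydrogen and is bonded to the ring oxygen O7. Next to C11 stands C9 with its methyl group, and next to C10 stands C3 with its trifluoromethyl group; C9 and C3 are joined by a double bond. The remaining neighbours of the bridgeheads, C4 and C1, each carry one hydrogen and are joined by a double bond as well.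

The step drawn here, read from left to right, is a retro-Diels-Alder loss of carbon dioxide from the bicyclic adduct of a 2-pyrone and an alkyne.

The reactant `C[C:9]1=[C:3](C(F)(F)F)[C@@H:10]2[CH:1]=[CH:4][C@@:11]1(Cl)[C:6](=O)[O:7]2` is a bicyclic lactone: three bridges of two atoms each link C10 and C11, namely C3 and C9, C1 and C4, and O7 and C6. On the product side stand two molecules. One is carbon dioxide `O=[C:6]=[O:7]`, made up of C6, O7 and the carbonyl oxygen. The other is `C[c:9]1[c:11](Cl)[cH:4][cH:1][cH:10][c:3]1C(F)(F)F`, a benzene ring whose six atoms run C9, C11, C4, C1, C10, C3. Its three substituents occupy neighbouring ring carbons, with the methyl-bearing C9 in the middle.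

Two bonds break: C11-C6 and C10-O7. No new bond links a pair of atoms that were unbonded in the reactant. O7-C6, a single bond in the reactant, rises to a double bond in carbon dioxide. C11-C4, C11-C9, C1-C10 and C10-C3, all single bonds in the reactant, gain double-bond character in the benzene ring. C4-C1 and C9-C3, the double bonds of the reactant, lose double-bond character there.

Reaction energies are differences between the separate, relaxed molecules of the two sides; both levels are run on one set of geometries, from B3LYP-D3(BJ)/def2-SVP; all energies are electronic energies in the gas phase. For this step the calculation gives a reaction energy of -50.1 kcal/mol at B3LYP-D3(BJ)/def2-SVP and of -56.0 kcal/mol at B3LYP-D3(BJ)/def2-TZVP: the reaction energy shifts by -5.9 kcal/mol. For this class (367 counted steps), the median shift is -5.2 kcal/mol and eight of ten fall between -6.1 kcal/mol and -4.8 kcal/mol; among those counted, this step lies inside that span. On a further step of the class, its reaction energy at B3LYP-D3(BJ)/def2-SVP less 5.2 kcal/mol stands for the one at B3LYP-D3(BJ)/def2-TZVP, allowing 0.9 kcal/mol, as far as that span reaches from the median; the margin tells how well the one level can stand in for the other in this class, not how accurate either is. This step by the rule: -50.1 kcal/mol less 5.2 kcal/mol comes to -55.3 kcal/mol, where B3LYP-D3(BJ)/def2-TZVP gives -56.0 kcal/mol, a gap of 0.7 kcal/mol, inside the margin. With the geometries unchanged, a better level, ωB97M-V/def2-TZVP, gives this step a reaction energy of -46.7 kcal/mol.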